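`c1ccc([C:5]([O:7][CH2:9][CH:2]=[CH2:8])=[S:6])cc1`

S6-C8 forms and O7-C9 breaks in this reaction: `c1ccc([C:5]([O:7][CH2:9][CH:2]=[CH2:8])=[S:6])cc1>>c1ccc([C:5](=[O:7])[S:6][CH2:8][CH:2]=[CH2:9])cc1`. The step drawn here, read from left to right, is a concerted [3,3] rearrangement of an O-allylic thiono compound to the S-allylic thiolo compound. The reactant is a thiocarbonyl compound with a phenyl ring on C5, which also carries a double bond to S6 and a single bond to O7. O7 bears the allyl chain. Within that chain, C9 is a methylene carbon bound to O7, C2 is the middle carbon with one hydrogen, and C8 is the methylene end, joined to C2 by a double bond. S6 and C8 stand unbonded in the reactant, with C8 three bonds away from O7 along the chain. In the product, S6 bears the allyl chain through the new S6-C8 bond, S6-C5 drops to a single bond, and C5-O7 rises to a double bond. O7 is now a carbonyl oxygen, and C5 is a thioester carbon. Along the chain, C2-C8 drops to a single bond and C9-C2 rises to a double bond, and C9 is now the methylene end. At the saddle point the reacting atoms form a ring of six atoms, a chair. Both barriers are electronic energies in the gas phase, counted from the reactant at its lowest located minimum, on geometries from B3LYP-D3(BJ)/def2-SVP. Between B3LYP-D3(BJ)/def2-SVP and B3LYP-D3(BJ)/def2-TZVP this step's barrier moves by -1.4 kcal/mol: from 28.3 kcal/mol to 26.9 kcal/mol. The 201 steps of its class computed alike show -1.4 kcal/mol in the median for that change, eight of ten between -2.1 kcal/mol and -0.8 kcal/mol: this step lies inside that span. The rule to carry over to a next step of this class computed alike: barrier at B3LYP-D3(BJ)/def2-SVP plus the class's median gives the barrier at B3LYP-D3(BJ)/def2-TZVP, within 0.7 kcal/mol for eight of ten or more of the steps counted. With nothing added this step's barriers at B3LYP-D3(BJ)/def2-SVP and at B3LYP-D3(BJ)/def2-TZVP lie 1.4 kcal/mol apart; once the median is added the distance is 0.0 kcal/mol (the sum: 26.9 kcal/mol): within the allowance. This step is itself among the 201 steps counted.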